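Student: What happens to this four-membered ring when it comes apart into two molecules, and how far does its barrier depend on the calculation?

Tutor: Let us start with the groups on and next to the reacting atoms, which can all be read from the drawing: `CN(C)C(=O)[C@@H:5]1[CH2:1][CH2:6][C:4]1=O>>CN(C)C(=O)[CH:5]=[C:4]=O.[CH2:1]=[CH2:6]`. The step drawn here, read from left to right, is a [2+2] cycloreversion of a cyclobutanone to a ketene and an alkene. The reactant has a four-membered ring of C5, C1, C6 and C4. C4 is the ketone carbon, with its oxygen outside the ring. C5, its neighbour, is a stereocentre and bears one hydrogen and the dimethylamide group, attached through the amide carbonyl carbon. C1 and C6 are methylene carbons with two hydrogens each. Two ring bonds break, C5-C1 and C6-C4, and these two lie opposite each other in the ring. C5-C4 rises to a double bond, and this gives the ketene: C4 now bears that bond and its double bond to oxygen, while C5 bears that bond, one hydrogen and the dimethylamide group. C1-C6 rises to a double bond, and this gives ethylene, the second product. Both barriers are electronic energies in the gas phase, counted from the reactant at its lowest located minimum, on geometries from B3LYP-D3(BJ)/def2-SVP. 54.2 kcal/mol at M06-2X/def2-TZVP, 56.4 kcal/mol at ωB97M-V/def2-TZVP: this step's barrier moves by +2.2 kcal/mol between the two. That move has a median of +2.2 kcal/mol in its class (44 steps computed alike) and runs from +1.9 kcal/mol to +3.2 kcal/mol in eight of ten: this step lies inside that span. What carries over to a next step computed alike is the barrier at M06-2X/def2-TZVP plus the class's median, with an allowance of 1.0 kcal/mol, as an estimate of the barrier at ωB97M-V/def2-TZVP: the sum lay that near in eight of ten or more of the steps counted. This step's own barriers, 54.2 kcal/mol at M06-2X/def2-TZVP and 56.4 kcal/mol at ωB97M-V/def2-TZVP, differ by 2.2 kcal/mol; the class's median added gives a sum of 56.4 kcal/mol, 0.0 kcal/mol away: within the allowance. The 44 steps counted include this step.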